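In `[CH2:7]=[CH:5]C#N`, C5 carries the cyano group and C7 is a plain methylene end, and the two share the double bond. In `[O:1]=[C:10]([O:6][OH:8])c1ccc([N+](=O)[O-])cc1`, O8 carries H8 and is bonded to O6, and O6 is bonded to C10. C10 also holds the carbonyl oxygen O1 and the benzene ring, which has a nitro group at the opposite ring position.

The reaction as drawn is `N#C[CH:5]=[CH2:7].O=[N+]([O-])c1ccc([C:10](=[O:1])[O:6][OH:8])cc1>>N#C[C@H:5]1[CH2:7][O:8]1.O=[N+]([O-])c1ccc([C:10]([OH:1])=[O:6])cc1`.

As drawn, from left to right, this step is an epoxidation of an alkene by a peracid (the Prilezhaev reaction).

Reading the two sides, C7-O8 and C5-O8 form and close a three-membered ring in the product. O8-O6 breaks, O8-H8 breaks, and H8-O1 forms, which leaves a carboxylic acid on the benzene ring. C7-C5 and C10-O1 drop to single bonds, and C10-O6 rises to a double bond.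

A chemist planning this wants to know how high the barrier is. And how far does that number move from one level to another? The saddle point and the minima on both sides were optimised at B3LYP-D3(BJ)/def2-SVP, and every other level is a single point on those structures. The setting, unless another is named: electronic energy, B3LYP-D3(BJ)/def2-SVP, the gas phase; a barrier is measured from the separated molecules.

The first swap keeps the functional and changes the basis set. In the calculation, going from B3LYP-D3(BJ)/def2-SVP to B3LYP-D3(BJ)/6-31G(d)//B3LYP-D3(BJ)/def2-SVP, in electronic energy in the gas phase, lowers the barrier, counted from the separated molecules, by 1.8 kcal/mol.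

The next swap keeps that basis set and changes the functional. Computed on the same structures, going from B3LYP-D3(BJ)/def2-SVP to M06-2X/6-31G(d)//B3LYP-D3(BJ)/def2-SVP, in electronic energy in the gas phase, raises the barrier, counted from the separated molecules, by 13.2 kcal/mol.

Then functional and basis set both change. Here, going from B3LYP-D3(BJ)/def2-SVP to PBE0-D3(BJ)/def2-TZVP//B3LYP-D3(BJ)/def2-SVP, in electronic energy in the gas phase, raises the barrier, counted from the separated molecules, by 4.6 kcal/mol.

Another functional comes in with the starting basis set. For this one, going from B3LYP-D3(BJ)/def2-SVP to ωB97X-D/def2-SVP//B3LYP-D3(BJ)/def2-SVP, in electronic energy in the gas phase, raises the barrier, counted from the separated molecules, by 10.8 kcal/mol.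

The last swap keeps that functional and changes the basis set. On this final pair of levels, going from B3LYP-D3(BJ)/def2-SVP to ωB97X-D/def2-TZVP//B3LYP-D3(BJ)/def2-SVP, in electronic energy in the gas phase, raises the barrier, counted from the separated molecules, by 12.2 kcal/mol.

Now the barriers themselves, in the same order. In the calculation, one set of structures, the saddle point and the minima on both sides as optimised at B3LYP-D3(BJ)/def2-SVP, gives a barrier in electronic energy above the separated molecules in the gas phase of 16.3 kcal/mol at B3LYP-D3(BJ)/def2-SVP, 14.5 kcal/mol at B3LYP-D3(BJ)/6-31G(d), 29.5 kcal/mol at M06-2X/6-31G(d), 20.9 kcal/mol at PBE0-D3(BJ)/def2-TZVP, 27.1 kcal/mol at ωB97X-D/def2-SVP and 28.5 kcal/mol at ωB97X-D/def2-TZVP.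

What about the far end of the step, the two product molecules set against the two starting ones? The calculation gives a -43.6 kcal/mol reaction energy between the separate, relaxed molecules of the two sides, in electronic energy at B3LYP-D3(BJ)/def2-SVP in the gas phase. Next comes a -41.8 kcal/mol reaction energy between the separate, relaxed molecules of the two sides, in electronic energy at B3LYP-D3(BJ)/6-31G(d)//B3LYP-D3(BJ)/def2-SVP in the gas phase. Then there is a -49.8 kcal/mol reaction energy between the separate, relaxed molecules of the two sides, in electronic energy at M06-2X/6-31G(d)//B3LYP-D3(BJ)/def2-SVP in the gas phase. The run goes on with a -46.7 kcal/mol reaction energy between the separate, relaxed molecules of the two sides, in electronic energy at PBE0-D3(BJ)/def2-TZVP//B3LYP-D3(BJ)/def2-SVP in the gas phase. Beside these stands a -49.6 kcal/mol reaction energy between the separate, relaxed molecules of the two sides, in electronic energy at ωB97X-D/def2-SVP//B3LYP-D3(BJ)/def2-SVP in the gas phase. The final entry is a -47.0 kcal/mol reaction energy between the separate, relaxed molecules of the two sides, in electronic energy at ωB97X-D/def2-TZVP//B3LYP-D3(BJ)/def2-SVP in the gas phase.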